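`C[C:9](=O)[O:7]/[C:6](C)=[CH:8]\[C:3](c1cccc([N+](=O)[O-])c1)=[O:1]`

This case turns on O1-C9, which has to form, and O7-C9, which has to break, in the reaction `C[C:9](=O)[O:7]/[C:6](C)=[CH:8]\[C:3](c1cccc([N+](=O)[O-])c1)=[O:1]>>C[C:9](=O)[O:1]/[C:3](c1cccc([N+](=O)[O-])c1)=[CH:8]\[C:6](C)=[O:7]`. The step drawn here, read from left to right, is a 1,5-shift of an acyl group between the two oxygens of an enol ester of a 1,3-dicarbonyl compound. Reading the left-hand structure along its chain, C9 is the carbonyl carbon of the acyl group and carries a methyl group. It is bonded to O7, and O7 stands on C6. C6 carries the second methyl group and is joined by a double bond to C8. C8 is bonded to C3, and C3 carries the nitrophenyl ring and the carbonyl oxygen O1. In the right-hand structure C9 is bonded to O1, and O7 has become a carbonyl oxygen on C6. The drawing also moves the double bonds of the chain. C3-C8 rises to a double bond and C6-O7 rises to a double bond, whereas O1-C3 drops to a single bond and C8-C6 drops to a single bond. The nitro group, the ring and both methyl groups are drawn alike on both sides, and the carbonyl oxygen of the acyl group stays on C9. What the drawing leaves open is the energy of all this and the way the bonds change along the path; for those, the calculation has to speak.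

In what follows, the level is B3LYP-D3(BJ)/def2-SVP in the gas phase and the energies are given in electronic energy, unless something else is named; a barrier is counted from the minimum at the reactant end of the path. Charges are IAO charges and bond orders are Wiberg bond orders in the IAO basis. Along the path the atom to watch is C9, with its bonds to O7 and O1: 3% into the stretch of the path in which the bonds change, the electronic energy at B3LYP-D3(BJ)/def2-SVP in the gas phase stands at 2.5 kcal/mol above the minimum at the reactant end of the path; O1-C9 is 2.33 Å long (bond order 0.06), O7-C9 is 1.42 Å long (0.90). Where does the transition state lie? The transition state comes at 53% of the stretch of the path in which the bonds change, and judged by how far the bond changes have come, the transition state is central. At the transition state the bonds to read are O1-C9 and O7-C9: 53% into the stretch of the path in which the bonds change, the electronic energy at B3LYP-D3(BJ)/def2-SVP in the gas phase stands at 12.4 kcal/mol above the minimum at the reactant end of the path; O1-C9 is 1.75 Å long (bond order 0.47), O7-C9 is 1.76 Å long (0.46). At 53% of that stretch the path is not yet at its end: the energy there lies 11.6 kcal/mol above the minimum at the product end of the path. The calculation gives a reaction energy of 0.8 kcal/mol in electronic energy between the minima at the two ends of the path at B3LYP-D3(BJ)/def2-SVP in the gas phase.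

How high is the barrier? The climb comes out as a 12.4 kcal/mol barrier in electronic energy above the minimum at the reactant end of the path at B3LYP-D3(BJ)/def2-SVP in the gas phase. Beside it stands a 14.1 kcal/mol barrier in electronic energy above the minimum at the reactant end of the path at ωB97M-V/def2-TZVP//B3LYP-D3(BJ)/def2-SVP in the gas phase. The path runs in one stage. Do O7-C9 and O1-C9 change together or one after the other? Along the path O7-C9 and O1-C9 change together. O7-C9 reaches half of its change at 51% of the stretch of the path in which the bonds change, and O1-C9 reaches half of its change at 54% of that stretch.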